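I look at `N#CC[C@H:6]1[CH2:8][CH2:3][C:7]1=O` and read it atom by atom. The reactant is a four-membered ring ketone. C7 carries the carbonyl oxygen. C6, next to it, carries a hydrogen and a methylene group that bears the cyano group. C8 and C3 are plain methylene groups, bonded to each other, with C8 also bonded to C6 and C3 also bonded to C7.

Now I mark what changes. C6-C8 breaks. C3-C7 breaks. C6-C7 rises to a double bond. C8-C3 rises to a double bond. That leaves `N#CCC=C=O` and `C=C`.

As drawn, from left to right, this step is a [2+2] cycloreversion of a cyclobutanone to a ketene and an alkene.

The saddle point and the minima on both sides were optimised at B3LYP-D3(BJ)/def2-SVP. Every other level I use is a single point on those structures. I have three questions. How high is the saddle point? What separates the two sides in energy? How far does each number differ from level to level?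

I fix the convention now: barriers are counted from the reactant at its lowest located minimum; unless something else is named they are given in electronic energy, in the gas phase, at B3LYP-D3(BJ)/def2-SVP.

I start where the structures were found. The calculation finds a barrier of 51.7 kcal/mol in electronic energy above the reactant at its lowest located minimum at B3LYP-D3(BJ)/def2-SVP in the gas phase for taking the ring apart. The whole step comes with a reaction energy in electronic energy between the separate, relaxed molecules of the two sides at B3LYP-D3(BJ)/def2-SVP in the gas phase that comes to 33.0 kcal/mol. I hold these two values as my reference.

Two other levels carry the same functional and differ in basis set.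

The first single point brings a barrier of 54.8 kcal/mol in electronic energy above the reactant at its lowest located minimum at M06-2X/6-311+G(d,p)//B3LYP-D3(BJ)/def2-SVP in the gas phase. For the whole step I now have a reaction energy in electronic energy between the separate, relaxed molecules of the two sides at M06-2X/6-311+G(d,p)//B3LYP-D3(BJ)/def2-SVP in the gas phase that comes to 32.4 kcal/mol. I note the shift: in electronic energy in the gas phase, the change from B3LYP-D3(BJ)/def2-SVP to M06-2X/6-311+G(d,p)//B3LYP-D3(BJ)/def2-SVP raises the barrier, counted from the reactant at its lowest located minimum, by 3.1 kcal/mol.

I swap the basis set. The saddle point now comes out with a barrier of 54.0 kcal/mol in electronic energy above the reactant at its lowest located minimum at M06-2X/def2-TZVP//B3LYP-D3(BJ)/def2-SVP in the gas phase. The whole step shows a reaction energy in electronic energy between the separate, relaxed molecules of the two sides at M06-2X/def2-TZVP//B3LYP-D3(BJ)/def2-SVP in the gas phase that comes to 30.6 kcal/mol. In electronic energy in the gas phase, the change from B3LYP-D3(BJ)/def2-SVP to M06-2X/def2-TZVP//B3LYP-D3(BJ)/def2-SVP raises the barrier, counted from the reactant at its lowest located minimum, by 2.3 kcal/mol.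

Next comes a different functional, on the basis set of the reference. This single point yields a barrier of 57.4 kcal/mol in electronic energy above the reactant at its lowest located minimum at PBE0-D3(BJ)/def2-SVP//B3LYP-D3(BJ)/def2-SVP in the gas phase. The whole step carries a reaction energy in electronic energy between the separate, relaxed molecules of the two sides at PBE0-D3(BJ)/def2-SVP//B3LYP-D3(BJ)/def2-SVP in the gas phase that comes to 41.9 kcal/mol. In electronic energy in the gas phase, the change from B3LYP-D3(BJ)/def2-SVP to PBE0-D3(BJ)/def2-SVP//B3LYP-D3(BJ)/def2-SVP raises the barrier, counted from the reactant at its lowest located minimum, by 5.6 kcal/mol.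

One level remains. It gives a barrier of 56.2 kcal/mol in electronic energy above the reactant at its lowest located minimum at ωB97M-V/def2-TZVP//B3LYP-D3(BJ)/def2-SVP in the gas phase. Its whole step shows a reaction energy in electronic energy between the separate, relaxed molecules of the two sides at ωB97M-V/def2-TZVP//B3LYP-D3(BJ)/def2-SVP in the gas phase that comes to 32.6 kcal/mol. In electronic energy in the gas phase, the change from B3LYP-D3(BJ)/def2-SVP to ωB97M-V/def2-TZVP//B3LYP-D3(BJ)/def2-SVP raises the barrier, counted from the reactant at its lowest located minimum, by 4.5 kcal/mol.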